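On the left of `C/[N:8]=[C:5](\C)[C:9](=[O:7])[NH:2]C>>C[N:8]([C:5](C)=[C:9]=[O:7])[NH:2]C`, methyl groups sit on N8, on C5 and on N2, and N2 also bears one hydrogen. A nitrogen-nitrogen bond forms, a carbon-nitrogen bond breaks, a carbon-carbon single bond becomes a double bond and a carbon-nitrogen double bond becomes a single bond: this step and the other members of its class, steps that start from one molecule, taken from a public data set and computed anew, share this pattern of bonds. Of a structure only the changing bonds, and which of them have an atom in common, decide on membership; 9 non-hydrogen atoms is the largest member's size. The reactant is one open-chain molecule: an imine joined through its carbon, C5, to the carbonyl carbon C9 of a secondary amide. C5 is doubly bonded to N8, and C9 is doubly bonded to O7 and singly bonded to N2 and C5. N2, C9, C5 and N8 make an unbranched chain in that order, with O7 as a branch on C9. The two ends of this chain are the atoms that become joined. N2-N8 forms and N2-C9 breaks, moving the nitrogen with its methyl group and hydrogen from C9 to N8. C5-N8 drops to a single bond, and C9-C5 rises to a double bond. At the saddle point, N2, C9, C5 and N8 form a ring of four atoms, and O7 lies outside it. The product is a ketene attached through C5 to a hydrazine. N8 now bears N2, C5 and its methyl group through single bonds, and C9 bears two double bonds, one to C5 and one to O7. Counted from the minimum at the reactant end of the path: electronic energies, gas phase, geometries from B3LYP-D3(BJ)/def2-SVP throughout. From B3LYP-D3(BJ)/def2-SVP to ωB97M-V/def2-TZVP this step's barrier goes from 89.8 kcal/mol to 92.0 kcal/mol: by +2.2 kcal/mol. The class's own record, 67 steps computed alike: a median move of +2.0 kcal/mol, eight of ten from -0.9 kcal/mol to +4.8 kcal/mol: this step lies inside that span. Here the allowance outweighs the class's median move, +2.0 kcal/mol; the barrier at ωB97M-V/def2-TZVP of a next step computed alike is estimated by its barrier at B3LYP-D3(BJ)/def2-SVP with the class's median added, give or take 2.9 kcal/mol: in the class itself that held for eight of ten or more of the steps. Left as it stands, this step's 89.8 kcal/mol at B3LYP-D3(BJ)/def2-SVP lies 2.2 kcal/mol from its barrier at ωB97M-V/def2-TZVP; the sum with the median, 91.8 kcal/mol, is 0.2 kcal/mol off, within the allowance. This step belongs to the 67 steps counted.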